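Start with the drawing, which shows what sits at each reacting atom: `COc1ccc([C:2]2=[C:1](Cl)[C:8](=O)[C:7](=[O:5])[N:4]2C)cc1>>COc1ccc(/[C:2]([C:1](Cl)=[C:8]=O)=[N:4]\C)cc1.[C-:7]#[O+:5]`. The step drawn here, read from left to right, is a loss of carbon monoxide from a pyrrole-2,3-dione to an imidoylketene.

The reactant is a five-membered ring made of C2, C1, C8, C7 and N4. N4 carries a methyl group. C2 carries a phenyl ring with a methoxy group para to the point of attachment. C1 carries a chlorine atom and is joined to C2 by the carbon-carbon double bond of the ring. C8 and C7 are neighbouring carbonyl carbons: C8 bears an oxygen of its own, C7 bears O5, and C7 is the carbon bonded to N4.

Two bonds break, N4-C7 and C7-C8, and both belong to C7. That leaves O5 as the one partner of C7, and the pair departs as carbon monoxide, drawn with a negative charge on C7 and a positive charge on O5. C7-O5 rises to a triple bond. The ring opens, and no new bond forms between atoms that were apart in the reactant. N4-C2 rises to a double bond, which makes an imine with a methyl group on its nitrogen. C1-C2 drops to a single bond. C8-C1 rises to a double bond, and C8 ends up with two double bonds, one to C1 and one to its oxygen. This ketene unit hangs from C2 through C1 in the open-chain product.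

No structure was relaxed in a solvent model: each such model acts on the gas-phase geometries as they are; all barriers rest on electronic energies from B3LYP-D3(BJ)/def2-SVP; each barrier stands above the reactant at its lowest located minimum. This step has a barrier of 57.4 kcal/mol in a conductor-like polarizable continuum model of acetonitrile and one of 59.1 kcal/mol in the SMD (solvation model based on density) continuum model of acetonitrile; that makes a shift of +1.7 kcal/mol. Across the 245 steps counted in this class, the same change of model shifts the barrier by +1.6 kcal/mol in the median, and by +1.3 kcal/mol to +1.9 kcal/mol in eight of ten; this step, itself counted, lies within that span. Turning to a further step of this class, add 1.6 kcal/mol to the value in the conductor-like model of acetonitrile, and the result estimates that step's barrier in the SMD model of acetonitrile; that estimate has a margin of 0.3 kcal/mol (so far does the span reach from its median); no error of a continuum model is in that margin, only the spread of the shift. Taking this step as the case, 57.4 kcal/mol plus 1.6 kcal/mol is 59.0 kcal/mol, beside 59.1 kcal/mol computed in the SMD model of acetonitrile, so that 0.1 kcal/mol lies between the two, inside the margin; had nothing been added, 1.7 kcal/mol would lie between the two.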